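`C1CN(C(C)=O)Cc2c1[c:2](C(OCC)=[O:1])[c:5]([NH:7][C:6](=[O:3])[c:8]1oc([N+](=O)[O-])cc1)s2`

Around C6-N7 sit O3 and a nitrofuran ring on the carbon side, and H7 and the thiophene carbon C5 on the nitrogen side. The neighbouring ring carbon C2 carries an ethyl ester whose carbonyl oxygen is O1, and the thiophene is fused to a saturated ring holding an acetylated nitrogen. You asked what it costs to turn that link, and the drawing is the place to begin.

`C1CN(C(C)=O)Cc2c1[c:2](C(OCC)=[O:1])[c:5]([NH:7][C:6](=[O:3])[c:8]1oc([N+](=O)[O-])cc1)s2`

No bond forms or breaks: this is a rotation around the bond from carbon to nitrogen of an N-aryl amide. The moving part is C6-N7, the link between the acyl half and the thiophene half. The side of O3 is held by C5 in the form it leaves and by H7 in the form it reaches. OrbMol v2 (a neural network potential) provided both geometries and energies. A forecast came first, made from the drawing alone.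

The forecaster took the starting form as the better one, reasoning that O3 lay near the ring sulfur in an attractive contact and that H7 reached O1 to complete a hydrogen-bonded ring. Only the acyl group turned, the forecaster thought, leaving N7, H7 and the thiophene in place, and that hydrogen bond was therefore expected to survive the whole motion and count for little. At the saddle the forecaster pictured the nitrogen lone pair leaving the carbonyl and N7 puckering a little. The forecaster then weighed a lone pair already shared with the ester-bearing thiophene, which argued for a lower barrier, against a hungrier C6 under the electron-poor nitrofuran and the lost sulfur contact, and judged that these cancelled, leaving a barrier typical of an anilide or a little above. For the end the forecaster saw the nitrofuran beside the thiophene sulfur, with crowding, some loss of conjugation, a poorer dipole arrangement and no sulfur contact, and placed that form clearly above the start. The forecaster also had C6-N7 stretching at the saddle as its double-bond character disappeared.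

Now the calculation. Barriers count from the starting form, in gas-phase electronic energy, if nothing else is said. The turn takes a climb of 23.1 kcal/mol in electronic energy to the saddle point. The barrier rests on a single starting conformer. For the barrier in electronic energy the guess came to 16.5 kcal/mol, 6.6 kcal/mol too low. The same step carries a free energy barrier of 23.0 kcal/mol at 298 K (Grimme's treatment of low modes). The second minimum sits 9.5 kcal/mol above the first in electronic energy. In free energy at 298 K the end lies at 9.7 kcal/mol against the start. The profile also holds 13.6 kcal/mol in electronic energy for the reverse step. The guess for end minus start in electronic energy, 7.0 kcal/mol, proved 2.5 kcal/mol too low. The potential imitates ωB97M-V/def2-TZVPD.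

The geometry comes next, starting with the link itself. C6-N7 passes from 1.36 Å in the form it leaves to 1.45 Å at the saddle point and to 1.37 Å in the form it reaches. The guess for the axis at the saddle point, 1.43 Å, was 0.02 Å too short. In the form it leaves C6-O3 is 1.22 Å, at the transition state 1.20 Å, in the form it reaches 1.21 Å. C6-C8 goes from 1.48 Å in the form it leaves to 1.47 Å at the transition state and to 1.49 Å in the form it reaches. The sum of the three bond angles at N7 goes from 360° in the form it leaves to about 345° at the transition state and to 358° in the form it reaches. The torsions trace the path. The torsion angle O3-C6-N7-H7 reads 56° in the transition structure, against about 180° in the form it leaves and about -10° in the form it reaches. At the saddle point the torsion O3-C6-N7-C5 comes to -79°; it is about 0° in the form it leaves and about -175° in the form it reaches. At the transition state C5 and H7 straddle the carbonyl plane and lean toward O3. Now test the forecast's picture of H7 staying in place. At the transition state H7···O1 stands at 3.9 Å; it is 1.9 Å in the form it leaves and 3.2 Å in the form it reaches. The guess that H7 would stay in place and keep its hydrogen bond to O1 did not hold. A turn about C5-N7 comes with the motion. The twist about C5-N7 (zero when flat) is about 0° in the form it leaves, about 35° in the transition structure and about 75° in the form it reaches. One last boundary marks what this path covers. Just one of the two ways over the top was computed.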